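In `CCC[C:10]#[N+:2][C-:7](C)[CH:9]=[C:1](C)[CH3:8]>>CCC/[CH:10]=[N:2]/[C:7](C)=[CH:9]\[C:1](C)=[CH2:8]`, a propyl group sits on the nitrile carbon C10, which is joined by a triple bond to the positively charged N2. N2 carries C7, the formally negative carbon, and C7 bears a methyl group and the vinyl carbon C9. C9 bears one hydrogen and is double-bonded to C1, and C1 bears two methyl groups, one of which is the C8 methyl group that carries H8. As drawn, from left to right, this step is a [1,6] shift of hydrogen from a methyl group, cis to the dipole on the far carbon of the vinyl group, to the nitrile carbon of a C-vinyl nitrile ylide, giving a 2-azatriene. The H8-C8 bond breaks and the H8-C10 bond forms. C8-C1 rises to a double bond, which leaves C8 as a methylene end. C1-C9 drops to a single bond, and C9-C7 rises to a double bond. The carbon-nitrogen triple bond is drawn as a double bond in the product `[CH2:8]=[C:1](C)/[CH:9]=[C:7](C)\[N:2]=[CH:10]\CCC`, where C10 bears the former H8 and the formal charges on N2 and C7 are gone. The class here is one where one molecule passes through the saddle point; the barriers stand above the reactant at its lowest located minimum, and B3LYP-D3(BJ)/def2-SVP, gas phase, supplied energies, geometries and harmonic frequencies. The energy that vibrations keep at absolute zero, the zero-point energy, differs between starting point and saddle point: that difference is added to the electronic barrier. With zero-point energy the barrier of this step reads 7.9 kcal/mol, in electronic energy 10.3 kcal/mol: they differ by the correction, -2.4 kcal/mol. -2.2 kcal/mol is the median correction over 166 of the class's steps, and -2.5 kcal/mol to -2.0 kcal/mol holds four in five of them; the step told here lies inside that range. The electronic barrier of a further step, lowered by 2.2 kcal/mol, estimates the barrier with zero-point energy; the margin, 0.3 kcal/mol, was enough for at least four in five counted steps. 10.3 kcal/mol less 2.2 kcal/mol leaves 8.1 kcal/mol; computed: 7.9 kcal/mol; the gap, 0.2 kcal/mol, lies inside the margin.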